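What do the frontier orbital energies of the two molecules in `C[O:5][C:6]Cl.C[SiH:4](C)C1CCC1>>C[O:5][C@H:6](Cl)[Si:4](C)(C)C1CCC1` say about which one gives electrons? Partner A is `C[O:5][C:6]Cl`, which bears O5 and C6, and partner B is `C[SiH:4](C)C1CCC1`, which bears H4 and Si4. Partner A has the HOMO of partner A at -6.6 eV at B3LYP-D3(BJ)/def2-SVP and the LUMO of partner A at -1.6 eV at B3LYP-D3(BJ)/def2-SVP. Partner B has the HOMO of partner B at -7.3 eV at B3LYP-D3(BJ)/def2-SVP and the LUMO of partner B at 1.2 eV at B3LYP-D3(BJ)/def2-SVP. Which filled orbital should be paired with which empty one? The gap from the HOMO of partner B to the LUMO of partner A at B3LYP-D3(BJ)/def2-SVP, 5.7 eV, is smaller than the gap from the HOMO of partner A to the LUMO of partner B at B3LYP-D3(BJ)/def2-SVP, 7.8 eV. Orbital energies belong to the separated molecules, and the saddle point has to be examined on its own.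

The step drawn here, read from left to right, is an insertion of a singlet carbene into the Si-H bond of a hydrosilane.

What has to change in the drawing? C6 bears O5 of the methoxy group and a chlorine atom. Si4 bears two methyl groups and a cyclobutyl group besides H4. Two bonds form, C6-Si4 and C6-H4, and one breaks, Si4-H4. Does all of this happen in a single passage, or does the path pause on the way? In the calculation, along the path the bonds change in one stage.

So what does the saddle point look like, and how far has each bond come? Charges are IAO charges and bond orders are Wiberg bond orders in the IAO basis, at B3LYP-D3(BJ)/def2-SVP. The optimised structure has 2.18 Å for C6-Si4 and 1.75 Å for C6-H4 and 1.58 Å for Si4-H4 at the transition state. The bond being broken began with Si4-H4 at 1.50 Å at the reactant end of the path. Which of the two bonds to C6 has come further? At the transition state, C6-Si4 is further along than C6-H4, and the bond order of C6-Si4 at the transition state, 0.42, is larger than that of C6-H4, 0.32. O5-C6 is drawn single on both sides, so what does it carry at this point? Here the calculation finds a bond order of 1.32 for O5-C6 at the transition state. And where does the saddle point lie between the two ends? On average the three forming and breaking bonds stand at 41% of their change in bond order, and the saddle point is central.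

Does charge actually move at this point, and in which direction? Partner B has given up 0.12 e of charge at the transition state, and partner A has taken up 0.12 e of charge at the transition state.

What does it cost to bend each partner into this shape? Energies are given in electronic energy at ωB97M-V/def2-TZVP//B3LYP-D3(BJ)/def2-SVP in the gas phase and a barrier is counted from the separated molecules, unless something else is named. The electronic distortion energy of partner A at B3LYP-D3(BJ)/def2-SVP in the gas phase, 3.7 kcal/mol, is smaller than that of partner B, 9.2 kcal/mol. What do the two partners get back from each other once they are in that shape? They show an electronic interaction energy of -7.0 kcal/mol between the two distorted partners at the transition state at B3LYP-D3(BJ)/def2-SVP in the gas phase.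

How high, then, is the pass itself? The calculation gives a barrier that comes to 8.3 kcal/mol in electronic energy above the separated molecules at ωB97M-V/def2-TZVP//B3LYP-D3(BJ)/def2-SVP in the gas phase. And where does the step end? It ends with a -63.4 kcal/mol reaction energy in electronic energy between the separate, relaxed molecules of the two sides at ωB97M-V/def2-TZVP//B3LYP-D3(BJ)/def2-SVP in the gas phase.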